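The bonds to be made and broken, named by their atom labels, are read from `COC[C:4](/[CH:5]=[CH:7]\[CH:9]=[CH:6]\C)=[C:3]=O>>COC[C:4]1=[CH:5][CH:7]=[CH:9][C@H:6](C)[C:3]1=O`. As drawn, from left to right, this step is a six-electron ring closure of a dienylketene to a cyclohexa-2,4-dienone. C3-C6 is the new bond, and it closes the ring. Five other bonds change their drawn order along the chain that runs from C3 to C6. C3-C4 drops to a single bond. C4-C5 rises to a double bond. C5-C7 drops to a single bond. C7-C9 rises to a double bond. C9-C6 drops to a single bond. Read along the chain, these changes alternate, and every connection drawn on the left is still there on the right.

The atoms at the two ends of that chain carry different things. In the open-chain reactant, `C/[CH:6]=[CH:9]/[CH:7]=[CH:5]\[C:4](=[C:3]=O)COC`, C3 has two double bonds, one to oxygen and one to C4, and carries no other group. C4 carries a methoxymethyl group, attached through its methylene carbon, and is bonded to C5. C5, C7 and C9 each carry one hydrogen. C6, at the far end of the chain, carries one hydrogen and a methyl group.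

The product, `COC[C:4]1=[CH:5][CH:7]=[CH:9][C@H:6](C)[C:3]1=O`, holds a six-membered ring of carbon atoms, in the order C3, C4, C5, C7, C9, C6. C3 is now a ketone carbon, with its carbon-oxygen double bond drawn as before and with single bonds to C4 and C6. The two double bonds of the ring are C4-C5 and C7-C9, joined through the single bond C5-C7. C6 now has four single bonds, to C3, C9, the methyl carbon and hydrogen, and it is drawn as a stereocentre with one configuration. The methoxymethyl group on C4 and the methyl group on C6 therefore stand on the two ring atoms next to the ketone carbon. The bonds within these two groups appear nowhere among the bonds that change, and the ether oxygen stays one methylene carbon away from C4 on both sides of the reaction.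

At B3LYP-D3(BJ)/def2-SVP in the gas phase: electronic energies, counted from the minimum at the reactant end of the path; a bond's progress is the share made of its change in Wiberg bond order between the path's two ends. The barrier comes to 5.1 kcal/mol, the reaction energy to -28.9 kcal/mol. The saddle point in numbers: C3-C6 2.21 Å (bond order 0.28). 27%: so far the forming bond has come at the saddle point; over 138 steps of the class, computed alike, the median is 27%, and the middle eight tenths run from 25% to 29%: this step lies inside that span. Halved at the median of their reaction energies, -29.2 kcal/mol, these steps show a median of 25% at the saddle points of the more downhill half and of 28% in the other half: in this class the bonds have come less far at the saddle points of the more downhill steps; this step is of the less downhill half. Three classes, computed alike and ordered by their median reaction energies, each with that median and, behind it, the median of how far the bonds have come at its saddle points: 342 steps of the kind an intramolecular Diels-Alder reaction: -36.4 kcal/mol, 35%; this step's own class, 138 steps: -29.2 kcal/mol, 27%; 210 steps of the kind a loss of carbon dioxide from a 1,3,4-oxathiazol-2-one to a nitrile sulfide: +8.4 kcal/mol, 62%. On a next step of this step's class allow for 2 points to either side of the class's median: eight of ten or more of its steps lie within that; less far the more downhill that next step is.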